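What sits on and beside the reacting atoms? The ring of `CC(C)(C)[C:9]1=[CH:11][CH2:6][CH:4]=[CH:3][CH2:1]1` has six atoms. C1 and C6 are its two saturated carbons, and they lie across the ring from each other. Each bears a hydrogen that leaves in this step: H1 on C1, H6 on C6. The tert-butyl group stands on C9, an alkene carbon joined to C1. C11, the other end of that double bond, is joined to C6 and carries a hydrogen. C3 and C4 share the second double bond, with C3 joined to C1 and C4 joined to C6.

Which bonds have to change? H6-H1 forms, while H6-C6 and C1-H1 break, and the ring comes out as `CC(C)(C)[c:9]1[cH:11][cH:6][cH:4][cH:3][cH:1]1` beside `[H][H]`. In what follows, the bond orders are of Wiberg's kind, in the IAO basis and the charges are IAO charges. The ring bonds take part as well. The orders of C6-C11, C6-C4, C9-C1 and C1-C3 go up, and those of C11-C9 and C3-C4 go down.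

What might one expect from these structures alone? The forecaster reasoned that H6-C6 and C1-H1 must be partly severed at once. It expected the tert-butyl group to perturb the barrier slightly, since that group is not a reacting atom. The forecaster argued that breaking bonds in such hydrogen transfers should run ahead of the forming bond, which should close late. It concluded that C1-H1 would change before H6-H1. The forecaster judged the reaction to be moderately exothermic, so the transition state should lie midway between the two ends. The reaction should pass in one stage through a single transition state, with no intermediate.

The path can now answer these points in turn. Unless something else is named, an energy here is an electronic energy at B3LYP-D3(BJ)/def2-SVP in the gas phase, and a barrier is counted from the minimum at the reactant end of the path.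

Where do the two departing hydrogens stand at the highest point of the path? In the calculation, 35% into the stretch of the path in which the bonds change, the electronic energy at B3LYP-D3(BJ)/def2-SVP in the gas phase stands at 45.0 kcal/mol above the minimum at the reactant end of the path; H6-H1 is 1.03 Å long (bond order 0.43), H6-C6 is 1.50 Å long (0.46), C1-H1 is 1.50 Å long (0.46).

Where does the transition state lie? The transition state comes at 35% of the stretch of the path in which the bonds change. The blind forecast that the transition state would be central holds: judged by how far the bond changes have come, the transition state is central.

How high is the pass? The climb comes out as a barrier in electronic energy above the minimum at the reactant end of the path at B3LYP-D3(BJ)/def2-SVP in the gas phase that comes to 45.0 kcal/mol, and the same geometries give a barrier in electronic energy above the minimum at the reactant end of the path at ωB97M-V/def2-TZVP//B3LYP-D3(BJ)/def2-SVP in the gas phase that comes to 48.4 kcal/mol. The blind forecast of 43.0 kcal/mol for the barrier in electronic energy above the minimum at the reactant end of the path at B3LYP-D3(BJ)/def2-SVP in the gas phase was 2.0 kcal/mol too low, which counts as a hit.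

Do the two breaking bonds move one after the other? Along the path H6-C6 and C1-H1 change together.

That leaves the forming bond, set beside one of the breaking bonds. Here C1-H1 reaches half of its change at 35% of the stretch of the path in which the bonds change, and H6-H1 reaches half of its change at 39% of that stretch. On the sequence of these two bonds, the blind forecast that C1-H1 would change before H6-H1 along the path stays open: the calculation does not settle it.

The next thing to look at lies on the product side of the pass: how much of the link between each hydrogen and its ring carbon remains, and how far the two hydrogens have closed on each other. On the computed path, 73% into the stretch of the path in which the bonds change, the electronic energy at B3LYP-D3(BJ)/def2-SVP in the gas phase stands at 30.9 kcal/mol above the minimum at the reactant end of the path; H6-H1 is 0.78 Å long (bond order 0.86), H6-C6 is 1.90 Å long (0.10), C1-H1 is 1.89 Å long (0.10).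

How many stages does the whole passage take? The blind forecast that the path would run in one stage holds: along the path the bonds change in one stage.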